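`FC(F)(F)/[CH:2]=[CH:4]/[CH:6]=[CH2:5].O=C1N(C2CC2)C(=O)[CH:3]=[CH:1]1`

Six atoms make up the ring in which the bonds change: C2, C4, C6 and C5 of the diene `[CH2:5]=[CH:6]/[CH:4]=[CH:2]/C(F)(F)F`, with C3 and C1 of the ring partner `O=C1[CH:1]=[CH:3]C(=O)N1C1CC1`. Two bonds form, C5-C1 and C2-C3, and the transition state is exo for both members of the pair. C5 is the open methylene end of the diene. C2, at the other end, holds the group that varies: trifluoromethyl in this diene, methyl in `C=C/C=C/C`. Everything else stays as it is, the cyclopropyl group on nitrogen included. The change sits directly on an atom that takes on a new bond.

Three questions come from that drawing. What does the swap do to the barrier? What happens at C2-C3, the new bond at the carbon holding the group, and what at C5-C1, at the other end of the diene? And where does the step end?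

Unless something else is named, an energy here is an electronic energy at ωB97M-V/def2-TZVP on geometries from B3LYP-D3(BJ)/def2-SVP in the gas phase, and a barrier is counted from the separated molecules. In the calculation, from the methyl member to the trifluoromethyl member the barrier in electronic energy above the separated molecules at ωB97M-V/def2-TZVP//B3LYP-D3(BJ)/def2-SVP in the gas phase goes up by 4.5 kcal/mol, from 13.3 kcal/mol to 17.8 kcal/mol.

Now the two transition states. Bond orders are Wiberg bond orders in the IAO basis and charges are IAO charges, at B3LYP-D3(BJ)/def2-SVP. In the optimised structure with the trifluoromethyl group, C5-C1 at the transition state of the trifluoromethyl member, 2.22 Å, is shorter than C2-C3, 2.35 Å. With the methyl group, C2-C3 at the transition state of the methyl member, 2.37 Å, is longer than C5-C1, 2.20 Å. Placed next to each other, the two members are about the same in the C5-C1 distance, the C2-C3 distance, the charge on C5 and the charge on C1, all at the transition state. As for the position on the path, the transition state is early in both members.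

The charges come next, beginning at C2, where the group is attached. The charge on C2 at the transition state of the methyl member, -0.06 e, is more positive than that at the transition state of the trifluoromethyl member, -0.17 e. C3 is the atom that C2 bonds to, and the charge on C3 at the transition state of the trifluoromethyl member, -0.18 e, is more positive than that at the transition state of the methyl member, -0.21 e.

Then comes the end of the step: the new six-membered ring is closed, and the drawn double bond now joins C4 and C6. As computed, the reaction energy in electronic energy between the separate, relaxed molecules of the two sides at ωB97M-V/def2-TZVP//B3LYP-D3(BJ)/def2-SVP in the gas phase for the methyl member, -47.7 kcal/mol, is higher than that for the trifluoromethyl member, -52.0 kcal/mol.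

For the same two transition states, the barrier in electronic energy above the separated molecules at B3LYP-D3(BJ)/def2-SVP in the gas phase for the methyl member, 5.9 kcal/mol, is lower than that for the trifluoromethyl member, 10.1 kcal/mol.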